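`N[C:6](=[O:5])/[C:3](N)=[C:4](\N)O`

One new bond has to be made, C4-O5, between the carbonyl oxygen O5 of the amide group and the carbon C4 that carries an amino and a hydroxyl group. As the structures are drawn, C4-C3 drops to a single bond, C6-C3 rises to a double bond, and C6-O5 drops to a single bond. Nothing leaves the molecule; the open chain `N[C:6](=[O:5])/[C:3](N)=[C:4](\N)O` turns into `N[C:6]1=[C:3](N)[C@:4](N)(O)[O:5]1`.

What does the saddle point look like? The reacting atoms are C3, C4, O5 and C6, and at the saddle point they form a ring of four atoms. The saddle point and the minima on both sides of it were optimised at B3LYP-D3(BJ)/def2-SVP in the gas phase; the other levels are single points on these structures.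

How high is the climb at the level that gave the structures? A convention comes before the answer: barriers are counted from the minimum at the reactant end of the path; unless something else is named they are given in electronic energy, in the gas phase, at B3LYP-D3(BJ)/def2-SVP. For the closure of the chain the calculation gives a 51.8 kcal/mol barrier in electronic energy above the minimum at the reactant end of the path at B3LYP-D3(BJ)/def2-SVP in the gas phase. Where does the product end of the path lie? The same calculation gives a 49.8 kcal/mol reaction energy in electronic energy between the minima at the two ends of the path at B3LYP-D3(BJ)/def2-SVP in the gas phase.

How much does the number move when the level is changed and the structures are kept? The next level in turn yields a 50.4 kcal/mol barrier in electronic energy above the minimum at the reactant end of the path at M06-2X/def2-TZVP//B3LYP-D3(BJ)/def2-SVP in the gas phase. Against the starting level, going from B3LYP-D3(BJ)/def2-SVP to M06-2X/def2-TZVP//B3LYP-D3(BJ)/def2-SVP, in electronic energy in the gas phase, lowers the barrier, counted from the minimum at the reactant end of the path, by 1.4 kcal/mol. For the two ends of the path this calculation gives a 44.5 kcal/mol reaction energy in electronic energy between the minima at the two ends of the path at M06-2X/def2-TZVP//B3LYP-D3(BJ)/def2-SVP in the gas phase.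

What does the third level give? The calculation yields a 48.1 kcal/mol barrier in electronic energy above the minimum at the reactant end of the path at ωB97M-V/def2-TZVP//B3LYP-D3(BJ)/def2-SVP in the gas phase. For the two ends of the path it gives a 43.5 kcal/mol reaction energy in electronic energy between the minima at the two ends of the path at ωB97M-V/def2-TZVP//B3LYP-D3(BJ)/def2-SVP in the gas phase. As for the shift of the barrier, going from B3LYP-D3(BJ)/def2-SVP to ωB97M-V/def2-TZVP//B3LYP-D3(BJ)/def2-SVP, in electronic energy in the gas phase, lowers the barrier, counted from the minimum at the reactant end of the path, by 3.7 kcal/mol.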